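Notes on this one, starting at the reacting atoms of the drawn reactant `COC(=O)c1ccc([CH:3]2[CH:2]=[CH:4][CH2:8][CH:10]=[CH:11]2)cc1`. C3 is a ring carbon carrying H3 and a benzene ring, and that benzene ring has a methyl ester group on the carbon opposite its link to C3. C8 is three ring bonds from C3 either way round, a methylene carbon carrying H8 and a second hydrogen with no label.

The step as drawn: `COC(=O)c1ccc([C@@H:3]2[CH:2]=[CH:4][CH2:8][CH:10]=[CH:11]2)cc1>>COC(=O)c1ccc(-[c:3]2[cH:2][cH:4][cH:8][cH:10][cH:11]2)cc1.[H][H]`.

The step drawn here, read from left to right, is a loss of dihydrogen from a cyclohexa-1,4-diene to an arene.

The ring in the reactant has six carbons, in the order C3, C2, C4, C8, C10, C11. Its two double bonds are C2-C4 and C10-C11, and C3 and C8 separate them. C2, C4, C10 and C11 each carry one hydrogen. Two bonds break, H3-C3 and C8-H8, one at each of the two saturated ring carbons. One bond forms, H3-H8, between the two hydrogens that leave the ring, and that gives the dihydrogen `[H][H]`. Four ring bonds gain double-bond character: C3-C2, C3-C11, C4-C8 and C8-C10. C2-C4 and C10-C11 are double as drawn in the reactant, and their order goes down. The ester group and the link from C3 to the ester-bearing ring stand off the list of changing bonds. New in the product `COC(=O)c1ccc(-[c:3]2[cH:2][cH:4][cH:8][cH:10][cH:11]2)cc1` is a second benzene ring, joined through C3 to the ester-bearing ring: C3 now bears that link and no hydrogen, and C8 bears one hydrogen.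

In this class one molecule passes through the saddle point; level, geometries and harmonic frequencies: B3LYP-D3(BJ)/def2-SVP, gas phase; both barriers count from the reactant at its lowest located minimum. The energy that vibrations keep at absolute zero, the zero-point energy, differs between starting point and saddle point: that difference is added. The barrier goes from 45.2 kcal/mol in electronic energy to 40.2 kcal/mol with zero-point energy: by -5.0 kcal/mol. In the 74 reactions counted for this class the median correction is -4.6 kcal/mol, four in five from -5.0 kcal/mol to -4.4 kcal/mol. Among these reactions a correction of -4.6 kcal/mol brought the electronic barrier to the one with zero-point energy, within a margin of 0.4 kcal/mol, in at least four cases in five. What the median correction gives here, 40.6 kcal/mol, misses the computed 40.2 kcal/mol by 0.4 kcal/mol: inside the margin.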